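The forecaster could see the structures, the bonds that change, the level and the medium, and it could see no number from the calculation. The reaction as drawn: `C[C:1](C)=[CH2:6].C[CH2:8][N:9]1C[C:7]1=O>>C[C:1](C)([CH3:6])[N:9]1C[C:7](=O)[CH:8]1C`. Partner A is `C[CH2:8][N:9]1C[C:7]1=O`, which bears H8, C7, C8 and N9, and partner B is `[CH2:6]=[C:1](C)C`, which bears C1 and C6.

Partner A is a three-membered ring of N9, a methylene carbon and the carbonyl carbon C7, and N9 also carries an ethyl group whose methylene carbon C8 holds H8. Partner B has C1 with two methyl groups, joined by its double bond to the methylene end C6. Reading the drawing across the arrow, three bonds form, C8-C7, C6-H8 and C1-N9, while C8-H8 and N9-C7 break and C1-C6 drops to a single bond. The product ring has four members: N9, the methylene carbon, C7 and C8, with a methyl group on C8 and with C1 attached to N9.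

The forecaster reasoned that the step has to move a hydrogen from what it mistook for an unactivated alkyl position, though C8 is in fact α to the ring nitrogen. It expected the poor acidity of H8 to work against the step. The forecaster reasoned that so many bonds reorganising in one uncatalysed step should need a barrier above that of a simple ene reaction. For the geometry, the forecaster expected C1-N9 to be only partly made, with the nitrogen approaching a tertiary carbon. The forecaster expected C8-H8 to be stretched, with H8 shared between C8 and C6. It reasoned that ring opening and hydrogen transfer should both be partly advanced. It concluded that the transition state should stand centrally on the path.

Now to the calculation, energy before geometry. The level is M06-2X/def2-TZVP//B3LYP-D3(BJ)/def2-SVP in the gas phase and the energies are given in electronic energy, unless something else is named; a barrier is counted from the separated molecules. Splitting the climb by partner, the 78.6 kcal/mol of electronic energy to distort partner A, the 30.1 kcal/mol of electronic energy to distort partner B and the electronic interaction energy of -56.7 kcal/mol between them add up to the barrier of 52.0 kcal/mol in electronic energy above the separated molecules at B3LYP-D3(BJ)/def2-SVP in the gas phase. The electronic distortion energy of partner B at B3LYP-D3(BJ)/def2-SVP in the gas phase, 30.1 kcal/mol, is smaller than that of partner A, 78.6 kcal/mol. The reference climb comes out as a barrier of 61.2 kcal/mol in electronic energy above the separated molecules at M06-2X/def2-TZVP//B3LYP-D3(BJ)/def2-SVP in the gas phase. The blind forecast of 52.0 kcal/mol for the barrier in electronic energy above the separated molecules at M06-2X/def2-TZVP//B3LYP-D3(BJ)/def2-SVP in the gas phase lies 9.2 kcal/mol under the calculated value.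

On to the bond to nitrogen. The optimised structure has C1-N9 measuring 1.96 Å at the transition state, against C1-N9 measuring 1.47 Å at the product end of the path. The blind forecast of 2.05 Å for C1-N9 at the transition state is 0.09 Å longer than the calculated value and counts as a hit.

The bond that H8 leaves comes next, and here the calculation has C8-H8 measuring 1.82 Å, against C8-H8 measuring 1.10 Å at the reactant end of the path. The blind forecast of 1.33 Å for C8-H8 at the transition state is 0.49 Å shorter than the calculated value. Where H8 arrives, the geometry holds C6-H8 measuring 1.17 Å, against C6-H8 measuring 1.10 Å at the product end of the path.

What moves across the saddle? The transition state has a single imaginary frequency of 390i cm-1, and the path runs in one stage. Of the stretching of the several forming and breaking bonds in the imaginary mode, C8-H8 makes up 57%, and of the stretching of the several forming and breaking bonds in the imaginary mode, C1-N9 makes up 29%.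

Does charge cross between the partners, and how far has each bond come? By bond order is meant the Wiberg bond order in the IAO basis, by charge the IAO charge, at B3LYP-D3(BJ)/def2-SVP. Partner A has given up 0.05 e of charge at the transition state, and partner B has taken up 0.05 e of charge at the transition state. On the hydrogen's two bonds, C8-H8 stands at 81% of its change in bond order at the transition state, and C6-H8 stands at 79% of its change in bond order. For the heavy atoms, C1-N9 stands at 46% of its change in bond order, N9-C7 stands at 21% of its change in bond order, and C8-C7 stands at 10% of its change in bond order. Along the path C8-H8 and C6-H8 change together, and along the path C1-N9 changes before C8-C7. The several forming and breaking bonds have made 47% of their change in bond order on average at the transition state, and the calculation also gives a synchronicity of 0.66 at the transition state. As for where the saddle point stands on the path, the blind forecast that the transition state would be central holds: the saddle point is central.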